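Look at this reaction with me: `FC(F)(F)[C:9]([CH:1]=[CH2:7])=[O:3].C1C[CH:4]=[CH:8]O1>>FC(F)(F)[C:9]1=[CH:1][CH2:7][C@@H:8]2OCC[C@@H:4]2[O:3]1`. What sits on or next to the reacting atoms? Start with the open-chain molecule, `[CH2:7]=[CH:1][C:9](=[O:3])C(F)(F)F`. Its carbonyl carbon C9 is double-bonded to O3 and carries the trifluoromethyl group. C9 also carries a vinyl group, made up of C1, with one hydrogen, and C7, a methylene end with two hydrogens. O3 carries nothing beyond its bond to C9.

Now the cyclic molecule, `[CH:4]1=[CH:8]OCC1`, a five-membered ring with one oxygen in it. C4 and C8 are the two ring carbons joined by the double bond, and each has one hydrogen. What stands next to them? C8 is bonded directly to the ring oxygen, and C4 is bonded to a ring methylene group. The two ends of this double bond therefore carry different neighbours.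

As drawn, from left to right, this step is a hetero-Diels-Alder reaction of a heterodiene with an alkene.

Which atoms play which part? The chain O3, C9, C1, C7 is the heterodiene, and C4 and C8 are the alkene carbons. Which bonds are new? Two bonds form. C7-C8 is a new bond from the methylene end to the ring carbon that bears the ring oxygen. O3-C4 is a new bond from the carbonyl oxygen to the ring carbon beside the ring methylene group.

What happens to the double bonds as drawn? C9-O3 drops to a single bond. C7-C1 drops to a single bond. C8-C4 drops to a single bond as well. C1-C9 rises to a double bond.

What do you have at the end? The product is `FC(F)(F)[C:9]1=[CH:1][CH2:7][C@@H:8]2OCC[C@@H:4]2[O:3]1`. Its new six-membered ring runs through O3, C9, C1, C7, C8 and C4, and it shares the C8-C4 bond with the five-membered ring. The trifluoromethyl group stays on C9, which is now bonded to O3 by a single bond and to C1 by a double bond. C1 keeps its one hydrogen and C7 its two. C8 and C4 each keep one hydrogen, and both are stereocentres as drawn. At the saddle point the reacting atoms form a ring of six atoms, and the shape of this transition state is endo.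

How far a bond has come means the share that it has made of its change in Wiberg bond order between the path's two ends; energies are electronic, at B3LYP-D3(BJ)/def2-SVP, in the gas phase, counted from the complex of the two partners. 19.6 kcal/mol is the barrier, -27.8 kcal/mol the reaction energy. The saddle point in numbers: C7-C8 2.07 Å (bond order 0.43) and O3-C4 2.17 Å (bond order 0.29). There the two forming bonds have come 37% of their way on the mean; in its class, 165 steps computed alike, the median is 35% and eight of ten lie between 28% and 42%: this step lies inside that span. Of these steps the half with a reaction energy of -29.0 kcal/mol or under has its saddle points at a median of 30%, the other half at 39%: in this class the bonds have come less far at the saddle points of the more downhill steps; this step is of the less downhill half. Its class beside two others computed alike, in the order of their median reaction energies; each gives that median and the median of how far the bonds have come at the saddle points: a 1,3-dipolar cycloaddition of a nitrile imine to an alkene, 273 steps: -56.0 kcal/mol, 23%; this step's class, 165 steps: -29.0 kcal/mol, 35%; a loss of carbon dioxide from a 1,3,4-oxathiazol-2-one to a nitrile sulfide, 44 steps: +8.6 kcal/mol, 62%. Of every 100 steps of this step's class 63 have the bond in C7-C8's place further along at the saddle point, 0 the one in O3-C4's place, and in 37 the two are level or no call can be made; for this step no call can be made. Eight of ten or more of the steps of this step's class keep within 7 points of its median; allow for as much on a next step of the class; less far the more downhill that next step is.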